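`O=[C:7]1[NH:2][NH:6][CH2:8]1`

Look at the ring as drawn and walk round it with me: C7, N2, N6, C8, and back to C7. C7 is a carbonyl carbon, so it carries an oxygen, and it is joined to N2 on one side and to the methylene carbon C8 on the other. N2 and N6 each carry one hydrogen and are bonded to each other. N6 closes the four-membered ring through its bond to C8.

Here is the reaction: `O=[C:7]1[NH:2][NH:6][CH2:8]1>>[NH:6]=[CH2:8].O=[C:7]=[NH:2]`.

Which bonds have to change? Compare the two sides and you can read it off. C8-C7 breaks and N2-N6 breaks. These are opposite sides of the ring, so the ring is cut across and two molecules leave. C8-N6 rises to a double bond, and N2-C7 rises to a double bond. The oxygen stays on C7 on both sides of the arrow.

What might you expect from these structures alone? The forecaster reasoned that the two breaking bonds differ in character. It judged N2-N6 to be weak because the lone pairs on the two nitrogens repel each other. The forecaster expected the ordinary carbon-carbon single bond next to the carbonyl group to resist stretching. N2-N6 should therefore lengthen first. The forecaster pictured N2 building its double bond to C7 as the nitrogens separated. It reasoned that N6 could form its double bond to C8 only once C8-C7 released. That second event should finish in a later phase behind the barrier, so the path was expected to run in two stages. The forecaster expected a transition state near the middle of the path, resembling neither end. The forecaster guessed the height of the barrier from two things: the weak nitrogen-nitrogen bond in the lead, and the carbon-carbon bond that should still be breaking at the saddle point.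

Now walk along the path from the reactant end. Barriers are counted from the minimum at the reactant end of the path; unless something else is named they are given in electronic energy, in the gas phase, at B3LYP-D3(BJ)/def2-SVP. By bond order is meant the Wiberg bond order in the IAO basis, by charge the IAO charge.

Keep your eye on the two ring bonds that must break, C8-C7 and N2-N6. 24% into the stretch of the path in which the bonds change, the electronic energy at B3LYP-D3(BJ)/def2-SVP in the gas phase stands at 37.2 kcal/mol above the minimum at the reactant end of the path; C8-C7 is 1.57 Å long (bond order 0.85), N2-N6 is 2.01 Å long (0.73).

Where does the transition state lie? The transition state comes at 48% of the stretch of the path in which the bonds change. The blind forecast that the transition state would be central holds: judged by how far the bond changes have come, the transition state is central.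

And how high is the climb? It comes out as a 45.6 kcal/mol barrier in electronic energy above the minimum at the reactant end of the path at B3LYP-D3(BJ)/def2-SVP in the gas phase. Right beside it stands a 51.5 kcal/mol barrier in electronic energy above the minimum at the reactant end of the path at ωB97M-V/def2-TZVP//B3LYP-D3(BJ)/def2-SVP in the gas phase. For the height of the climb, the blind forecast of 38.0 kcal/mol for the barrier in electronic energy above the minimum at the reactant end of the path at B3LYP-D3(BJ)/def2-SVP in the gas phase lies 7.6 kcal/mol under the calculated value.

Back to the molecule now. Take the same two ring bonds again, in the region of the saddle point, and set their lengths and bond orders against the ones you have just seen. 50% into the stretch of the path in which the bonds change, the electronic energy at B3LYP-D3(BJ)/def2-SVP in the gas phase stands at 45.6 kcal/mol above the minimum at the reactant end of the path; C8-C7 is 1.74 Å long (bond order 0.58), N2-N6 is 2.17 Å long (0.34).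

The point at 50% of that stretch is not the path's end: its energy stands 62.5 kcal/mol above the minimum at the product end of the path. The calculation gives a reaction energy of -16.9 kcal/mol in electronic energy between the minima at the two ends of the path at B3LYP-D3(BJ)/def2-SVP in the gas phase.

Do the two breaking bonds change together or one after the other? N2-N6 reaches half of its change at 41% of the stretch of the path in which the bonds change. C8-C7 reaches half of its change at 57% of that stretch. Turning to the sequence, the blind forecast that N2-N6 would change before C8-C7 along the path holds: along the path N2-N6 changes before C8-C7.

One last thing to ask of this path: how many stages does it have? The forecast that the path would run in two stages does not hold: the path has a single stage.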